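Faced with `c1(-c2ccccc2)ccc(cc1)-c1c[nH]c(n1)C1([N:4](Cc2c[nH]c3c2cccc3)CCC[CH2:6][Br:9])CCCC1>>[Br-:9].c1c(ccc(c1)-c1ccccc1)-c1nc([nH]c1)C1([N+:4]2(CCC[CH2:6]2)Cc2c3c([nH]c2)cccc3)CCCC1`, the forecaster thought that a neutral molecule becoming an ion pair in the gas phase would pay mainly for separating charge. Read left to right, the step is a cyclisation in which an amine expels bromide from its own chain. In the reactant, C6 is the terminal carbon of a four-carbon chain on N4 and bears Br9. N4 also bears a cyclopentane carbon that holds an imidazole ring with a biphenyl group, and a methylene group joined to an indole. In the product, N4 and C6 are bonded inside a five-membered ring, and bromide is a separate ion. C6-N4 forms and Br9-C6 breaks.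

The forecaster reasoned that the tether should spare the molecule the penalties of bringing two separate partners together. It thought that closing a five-membered ring should cost little. It reasoned that the departing bromide might stay close to the new ammonium centre and be stabilised there. The forecaster thought that the imidazole or indole nitrogen-hydrogen groups might help with that if the chain could reach. The forecaster argued that N4 should pay for a fourth bond, given the fully substituted ring carbon and the indole-bearing methylene group on it. The forecaster concluded that its barrier should come from weighing these items against each other. For the transition state it expected Br9-C6 to be clearly stretched beyond a normal length. It expected C6-N4 to be partly formed, and it reasoned that the load on N4 would keep that bond from getting any shorter.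

A neural network potential named OrbMol v2 produced both geometries and energies. Gas-phase electronic energy is meant, measured from the starting minimum. Closing the ring needs a 24.5 kcal/mol barrier. The blind guess of 23.0 kcal/mol for the barrier was 1.5 kcal/mol too low. The overall balance of the step is a -7.2 kcal/mol reaction energy, between the path's two minima, the products lying together as an ion pair. The path started from one initial conformer.

Now the two bonds. The Wiberg bond orders come from GFN2-xTB. The saddle point shows C6-N4 with a bond order of 0.28 in the transition state and Br9-C6 with a bond order of 0.59. On the bromide side, the optimised structures have a Br9-C6 length of 1.95 Å at the start of the path and Br9-C6 measuring 2.43 Å at the saddle point. The guess of 2.55 Å for Br9-C6 came out 0.12 Å too long. On the ring side, the optimised structures have C6-N4 measuring 2.12 Å in the transition structure and C6-N4 measuring 1.52 Å at the product end. The blind guess of 2.05 Å for C6-N4 at the saddle was 0.07 Å too short. The potential was built to copy ωB97M-V with def2-TZVPD.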